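The reaction as drawn is `FC(F)(F)[C:2]([CH:9]=[C:4]=[O:3])=[O:10].FC(F)(F)[C:8]#[CH:5]>>FC(F)(F)[c:2]1[cH:9][c:4](=[O:3])[cH:5][c:8](C(F)(F)F)[o:10]1`. A chain of four atoms, O10, C2, C9 and C4, meets the two alkyne carbons C8 and C5 of `[CH:5]#[C:8]C(F)(F)F`. O3 stays on C4, the trifluoromethyl group of the alkyne stays on C8, and C5 keeps its hydrogen. Two bonds form, O10-C8 and C4-C5. The product `O=c1cc(C(F)(F)F)oc(C(F)(F)F)c1` holds a six-membered ring.

The comparison rests on one change. The group on C2 of `[O:3]=[C:4]=[CH:9][C:2](=[O:10])C(F)(F)F` is a trifluoromethyl group, and in `[O:3]=[C:4]=[CH:9][C:2](=[O:10])Cl` a chloro group stands in its place. C2 forms no new bond, but it carries O10, and O10 is one of the atoms that does. The varied group therefore sits next to a reacting atom, and the alkyne partner is the same in both members.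

From the structures the forecaster expected the chloro group to donate its lone pair into the carbonyl and to keep O10 a reasonable nucleophile for the O10-C8 closure. The forecaster reasoned that a trifluoromethyl group on C2 would withdraw only and would drain the oxygen lone pair. It thought that this would make the O10-C8 closure harder. It pictured the trifluoromethyl groups on C2 and C8 in the same region beside the forming O10-C8 bond, and it judged that the chloro group would occupy less space. The forecaster concluded that the chloro member would have the lower barrier, and it guessed a size for the gap.

Unless something else is named, an energy here is an electronic energy at ωB97M-V/def2-TZVP on geometries from B3LYP-D3(BJ)/def2-SVP in the gas phase, and a barrier is counted from the separated molecules. Concerning the order of the two members, the blind forecast that the chloro member would have the lower barrier does not hold: the barrier in electronic energy above the separated molecules at ωB97M-V/def2-TZVP//B3LYP-D3(BJ)/def2-SVP in the gas phase for the trifluoromethyl member, 22.8 kcal/mol, is lower than that for the chloro member, 26.4 kcal/mol. The blind forecast of 2.0 kcal/mol for the gap by which the chloro member would lie below the other, both barriers taken in electronic energy above the separated molecules at ωB97M-V/def2-TZVP//B3LYP-D3(BJ)/def2-SVP in the gas phase, came out 5.6 kcal/mol too large. Set side by side, the barrier in electronic energy above the separated molecules at ωB97M-V/def2-TZVP//B3LYP-D3(BJ)/def2-SVP in the gas phase of the chloro member lies 3.6 kcal/mol above that of the trifluoromethyl member.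

The transition states come next. The varied group stands on the atom bonded to O10. Bond orders are Wiberg bond orders in the IAO basis and charges are IAO charges, at B3LYP-D3(BJ)/def2-SVP. The optimised structures show lengths of 2.12 Å for O10-C8 and 2.14 Å for C4-C5 at the transition state of the trifluoromethyl member, and lengths of 2.13 Å for O10-C8 and 2.09 Å for C4-C5 at the transition state of the chloro member. Around the four atoms that take on new bonds, the two members are about the same in the O10-C8 distance, the charge on O10, the charge on C4, the charge on C8 and the charge on C5, all at the transition state. The second forming bond is where the two structures differ: C4-C5 at the transition state of the trifluoromethyl member, 2.14 Å, is longer than that bond at the transition state of the chloro member, 2.09 Å. As for the place of the saddle point on the path, the transition state is early in both members.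

The chloro member ends at `O=c1cc(Cl)oc(C(F)(F)F)c1`, and the trifluoromethyl member ends at `O=c1cc(C(F)(F)F)oc(C(F)(F)F)c1`. For these two end points, the reaction energy in electronic energy between the separate, relaxed molecules of the two sides at ωB97M-V/def2-TZVP//B3LYP-D3(BJ)/def2-SVP in the gas phase for the chloro member, -48.4 kcal/mol, is higher than that for the trifluoromethyl member, -58.3 kcal/mol. Finally, the same two transition states give a further pair of barriers: the barrier in electronic energy above the separated molecules at B3LYP-D3(BJ)/def2-SVP in the gas phase for the trifluoromethyl member, 14.8 kcal/mol, is lower than that for the chloro member, 18.9 kcal/mol.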